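`c1ccc(O[C:3]([CH:2]=[C:4]=[O:1])=[O:8])cc1.COC(=O)[CH:6]=[O:9]`

What has to be made and broken here: O8-C6, C4-O9, and what else? Read it off the reaction as drawn: `c1ccc(O[C:3]([CH:2]=[C:4]=[O:1])=[O:8])cc1.COC(=O)[CH:6]=[O:9]>>COC(=O)[C@H:6]1[O:8][C:3](Oc2ccccc2)=[CH:2][C:4](=[O:1])[O:9]1`. As drawn, from left to right, this step is a [4+2] cycloaddition of an alpha-oxoketene with a carbonyl compound to a 1,3-dioxin-4-one.

Start with the two molecules. In `[O:1]=[C:4]=[CH:2][C:3](=[O:8])Oc1ccccc1`, the ketene, the atoms O1, C4, C2 and C3 form a chain, and C4 is doubly bonded to both O1 and C2. C2 carries one hydrogen. C3 carries the carbonyl oxygen O8 and a phenoxy group. In `COC(=O)[CH:6]=[O:9]`, the aldehyde, C6 is doubly bonded to O9 and bears one hydrogen and a methyl ester group.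

Where do the two molecules join? They join at two places. O8 of the ketene bonds to C6 of the aldehyde: O8-C6 forms. O9 of the aldehyde bonds to C4 of the ketene: C4-O9 forms. Those are the two new bonds, and no bond breaks outright as drawn.

What becomes of the double bonds? C6-O9 drops to a single bond. O8-C3 drops to a single bond. C2-C4 drops to a single bond, and C3-C2 rises to a double bond. The phenoxy group and the methyl ester group take no part in these changes.

What is new in `COC(=O)[C@@H:6]1[O:9][C:4](=[O:1])[CH:2]=[C:3](Oc2ccccc2)[O:8]1`? You now have a six-membered ring of C6, O8, C3, C2, C4 and O9. C6 bears two ring oxygens beside its hydrogen and the methyl ester group, and it is drawn as a stereocentre. C3 bears the phenoxy group on the ring double bond, and C4 bears O1 as a carbonyl oxygen.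

On geometries from B3LYP-D3(BJ)/def2-SVP throughout: electronic energies in the gas phase, with barriers from the complex of the two partners. At B3LYP-D3(BJ)/def2-SVP the saddle point lies 1.6 kcal/mol below the separated molecules and above the complex to which they first bind, 8.5 kcal/mol below them: the barriers here count from that complex. The depth of the complex is no sharp number here: in a double-zeta basis close partners borrow each other's basis functions, and that lowers both the complex and the transition state by a few kcal/mol against the separated molecules. 6.9 kcal/mol at B3LYP-D3(BJ)/def2-SVP, 8.2 kcal/mol at B3LYP-D3(BJ)/def2-TZVP: this step's barrier moves by +1.3 kcal/mol between the two. Of its class 248 steps are computed alike: for them that move has a median of +1.7 kcal/mol, and eight of ten lie between +0.8 kcal/mol and +2.4 kcal/mol: this step lies inside that span. Add the class's median to a barrier at B3LYP-D3(BJ)/def2-SVP: in eight of ten or more of these steps the sum lay within 0.9 kcal/mol of the barrier at B3LYP-D3(BJ)/def2-TZVP; on a next step of the class allow for as much. On this step itself 6.9 kcal/mol with the median added gives 8.6 kcal/mol, 0.4 kcal/mol from the 8.2 kcal/mol at B3LYP-D3(BJ)/def2-TZVP: within that allowance; without the median added the miss is 1.3 kcal/mol; this step is itself among the 248 steps counted.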